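How high is the barrier of this step, given that one saddle point can be quoted as several numbers?

Start with the drawing: `c1ccc([N+:5](=[CH2:6])[O-:8])cc1.C/[CH:9]=[CH:2]/C=O>>C[C@@H:9]1[CH2:6][N:5](c2ccccc2)[O:8][C@H:2]1C=O`. In the first partner, N5 carries a phenyl group and is bonded to O8 and to the methylene end C6. In the second partner, C9 carries a methyl group and C2 carries the formyl group. In the product, C6-C9 and O8-C2 are the two new bonds, and the ring holds five atoms.

The step drawn here, read from left to right, is a 1,3-dipolar cycloaddition of a nitrone to an alkene.

From the structures, the forecaster reasoned that the formyl group would make the double bond electron poor. It expected C9 to be the more electrophilic end and to pair with the nitrone carbon C6. The methyl group on C9 should hinder bond formation at that carbon and slightly enrich the alkene. The barrier should therefore stand somewhat above that of the same aldehyde without the methyl group. The forecaster reasoned that turning two pi bonds into two sigma bonds would make the step strongly favourable. It expected the lost delocalisation of the nitrone and the eclipsing of the methyl and formyl groups to temper that gain, but it was mistaken about the eclipsing, since those two groups are trans on the new ring.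

Let us take the energies one at a time. What follows is electronic energy at ωB97M-V/def2-TZVP on geometries from B3LYP-D3(BJ)/def2-SVP in the gas phase, with each barrier counted from the separated molecules, wherever nothing else is named. This step's numbers are for its endo transition state. This step needs a barrier of 8.6 kcal/mol above the separated molecules, in electronic energy at ωB97M-V/def2-TZVP//B3LYP-D3(BJ)/def2-SVP in the gas phase. On its height, the blind forecast of 15.0 kcal/mol for the barrier in electronic energy above the separated molecules at ωB97M-V/def2-TZVP//B3LYP-D3(BJ)/def2-SVP in the gas phase lies 6.4 kcal/mol over the calculated value.

From here on the saddle point stays the same, and only the kind of energy changes. Zero-point energy comes next, with a barrier of 10.4 kcal/mol above the separated molecules, in electronic energy with zero-point energy at ωB97M-V/def2-TZVP//B3LYP-D3(BJ)/def2-SVP in the gas phase. The enthalpy of activation is the heat content of the saddle point minus that of the separated molecules, with zero-point and thermal energy included at constant pressure. For this step, that quantity is a barrier of 9.8 kcal/mol above the separated molecules, in enthalpy at ωB97M-V/def2-TZVP//B3LYP-D3(BJ)/def2-SVP in the gas phase. Passing to free energy, the calculation has a barrier of 23.1 kcal/mol above the separated molecules, in free energy (harmonic, 1 atm) at ωB97M-V/def2-TZVP//B3LYP-D3(BJ)/def2-SVP in the gas phase. Treating the low modes after Grimme yields a barrier of 24.1 kcal/mol above the separated molecules, in free energy (low modes after Grimme, 1 atm) at ωB97M-V/def2-TZVP//B3LYP-D3(BJ)/def2-SVP in the gas phase. Turning to the standard state, the harmonic treatment stands at a barrier of 21.2 kcal/mol above the separated molecules, in free energy (harmonic, 1 M) at ωB97M-V/def2-TZVP//B3LYP-D3(BJ)/def2-SVP in the gas phase. The Grimme treatment there comes to a barrier of 22.2 kcal/mol above the separated molecules, in free energy (low modes after Grimme, 1 M) at ωB97M-V/def2-TZVP//B3LYP-D3(BJ)/def2-SVP in the gas phase.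

Now see where the step leads. The path ends with a reaction energy of -22.1 kcal/mol between the minima at the two ends of the path, in electronic energy at B3LYP-D3(BJ)/def2-SVP in the gas phase. The single-point energies give a reaction energy of -27.7 kcal/mol between the minima at the two ends of the path, in electronic energy at ωB97M-V/def2-TZVP//B3LYP-D3(BJ)/def2-SVP in the gas phase. The two sides stand at a reaction energy of -33.6 kcal/mol between the separate, relaxed molecules of the two sides, in electronic energy at ωB97M-V/def2-TZVP//B3LYP-D3(BJ)/def2-SVP in the gas phase. The blind forecast of -28.0 kcal/mol for the reaction energy in electronic energy between the separate, relaxed molecules of the two sides at ωB97M-V/def2-TZVP//B3LYP-D3(BJ)/def2-SVP in the gas phase lies 5.6 kcal/mol over the calculated value.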